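Start at the reactant end of the path, with each of the two molecules holding every bond as drawn, and read the whole change from the structures: `C[N:5]=[C:8]=Nc1ccccc1F.C[C:6](=[O:9])[OH:7]>>C[NH:5]/[C:8](=N/c1ccccc1F)[O:9][C:6](C)=[O:7]`. As drawn, from left to right, this step is an addition of a carboxylic acid to a carbodiimide over a ring of six, giving the O-acylisourea.

Take the left molecule of the reaction. C8 sits between two nitrogens and carries a double bond to each of them: to N5, which bears a methyl group, and to the nitrogen that bears the fluorinated benzene ring. Take the acid next. C6 carries a methyl group, a double bond to O9 and a single bond to O7, and H7 sits on O7. Now compare the two sides of the arrow. On the right the former H7 sits on N5 and O9 is bonded to C8, so N5-H7 forms, C8-O9 forms and O7-H7 breaks. As drawn, N5-C8 drops to a single bond, O9-C6 drops to a single bond, and C6-O7 rises to a double bond. The two oxygens of the acid thus trade roles: O9, drawn double to C6 on the left, ends up as the link between C6 and C8, and O7 ends up as the double-bonded oxygen. The nitrogen with the ring keeps its double bond to C8.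

All of that is bookkeeping from the drawing; heights and sequence have to come from the calculation. By bond order is meant the Wiberg bond order in the IAO basis, by charge the IAO charge. The setting, unless another is named: electronic energy, B3LYP-D3(BJ)/def2-SVP, the gas phase, with a barrier measured from the complex of the two partners.

Take H7 and O9 at a point on the climb: where do these two atoms stand? The point at 24% of the stretch of the path in which the bonds change has an electronic energy at B3LYP-D3(BJ)/def2-SVP in the gas phase of 9.9 kcal/mol above the complex of the two partners, with 1.53 Å for N5-H7 (bond order 0.23), 2.25 Å for C8-O9 (0.09), 1.03 Å for O7-H7 (0.63).

And the top of the climb: how high does it lie? The calculation finds a barrier that comes to 14.9 kcal/mol in electronic energy above the complex of the two partners at B3LYP-D3(BJ)/def2-SVP in the gas phase. Beside it stands a barrier that comes to 17.4 kcal/mol in electronic energy above the complex of the two partners at ωB97M-V/def2-TZVP//B3LYP-D3(BJ)/def2-SVP in the gas phase.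

Where on the way does that summit lie? Judged by how far the bond changes have come at the transition state, 45% on average (under 40% early, over 60% late), the transition state is central; the per cent of the stretch says where it lies on the way, which is another measure. 38% of the stretch of the path in which the bonds change lies before the transition state.

Now H7 itself, the atom that has to pass from O7 to N5. Does O7-H7 go at its own pace, or does N5-H7 keep step with it? Along the path O7-H7 and N5-H7 change together.

And C8-O9, the bond between O9 and C8: does it keep that pace? At the transition state, N5-H7 is further along than C8-O9. Is the same gap there against O7-H7? At the transition state, O7-H7 is further along than C8-O9. And where on the stretch does the change in C8-O9 come to its midpoint? C8-O9 reaches half of its change at 54% of the stretch of the path in which the bonds change.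

Further on, what remains of O7-H7, and what has become of C8-O9? The point at 97% of the stretch of the path in which the bonds change has an electronic energy at B3LYP-D3(BJ)/def2-SVP in the gas phase of 3.1 kcal/mol below the complex of the two partners, with 1.02 Å for N5-H7 (bond order 0.81), 1.45 Å for C8-O9 (0.87), 1.71 Å for O7-H7 (0.08). The path goes on beyond the point at 97% of that stretch: the energy there is still 5.2 kcal/mol above the minimum at the product end of the path. The calculation gives a -8.3 kcal/mol reaction energy in electronic energy between the minima at the two ends of the path at B3LYP-D3(BJ)/def2-SVP in the gas phase.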